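The two partners are `O[CH:3]=[O:9]` and `C=C(C)[CH:8](C)[OH:7]`. In the first, C3 carries one hydrogen, a hydroxyl group and the doubly bonded oxygen O9. In the second, C8 carries the hydrogen H8, a methyl group, an isopropenyl group and the hydroxyl oxygen O7, which in turn bears H7. The products are `O[CH2:3][OH:9]` and `C=C(C)[C:8](C)=[O:7]`. Two hydrogens therefore change partner. H8-C8 breaks and C3-H8 forms, which moves one hydrogen from carbon to carbon. H7-O7 breaks and O9-H7 forms, which moves the other hydrogen from oxygen to oxygen. C8-O7 rises to a double bond, and C3-O9 drops to a single bond. At the transition state the reacting atoms C3, H8, C8, O7, H7 and O9 form a ring of six atoms.

From the structures alone, the forecaster reasoned that no acid, base or metal helps to polarise the partners. It reasoned that the hydroxyl group on C3 makes this carbon a poor place for the incoming hydrogen. The forecaster argued that a hydrogen passing between two carbons is costly, since the old bond would have to stretch before the new one pays back, and a high barrier was expected on that ground. The forecaster thought the move of H7 between two oxygens the cheaper of the two, so O9-H7 was expected to change before H8-C8. The forecaster judged the step close to thermoneutral, and it expected a central transition state. A single continuous passage through that transition state was expected as well.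

Two conventions come before the numbers: bond orders are Wiberg bond orders in the IAO basis, and barriers are counted from the complex of the two partners; unless something else is named they are given in electronic energy, in the gas phase, at B3LYP-D3(BJ)/def2-SVP. The path is followed from the reactant end, with attention on the four bonds to H8 and H7. At the start, 2% into the stretch of the path in which the bonds change, the electronic energy at B3LYP-D3(BJ)/def2-SVP in the gas phase stands at 23.0 kcal/mol above the complex of the two partners; C3-H8 is 1.78 Å long (bond order 0.07), O9-H7 is 1.68 Å long (0.10), H8-C8 is 1.10 Å long (0.84), H7-O7 is 0.98 Å long (0.77). The next thing to look at is where each hydrogen stands between its two heavy atoms near the top of the profile. There, 50% into that stretch the energy stands at 44.0 kcal/mol; C3-H8 is 1.27 Å long (bond order 0.56), O9-H7 is 1.17 Å long (0.47), H8-C8 is 1.44 Å long (0.35), H7-O7 is 1.22 Å long (0.40). The top of the profile corresponds to a 44.2 kcal/mol barrier in electronic energy above the complex of the two partners at B3LYP-D3(BJ)/def2-SVP in the gas phase. On the same geometries the second method yields a 47.7 kcal/mol barrier in electronic energy above the complex of the two partners at ωB97M-V/def2-TZVP//B3LYP-D3(BJ)/def2-SVP in the gas phase. As to the height, the blind forecast of 40.0 kcal/mol for the barrier in electronic energy above the complex of the two partners at B3LYP-D3(BJ)/def2-SVP in the gas phase came out 4.2 kcal/mol too low. Where does the transition state lie among the bond changes? The blind forecast that the transition state would be central holds: judged by how far the bond changes have come, the transition state is central. Next comes the sequence of the two breaking bonds: along the path H8-C8 and H7-O7 change together. For the new oxygen-hydrogen bond against the old carbon-hydrogen bond, the blind forecast that O9-H7 would change before H8-C8 along the path stays open: the calculation does not settle it. The forecast that the path would run in one stage holds: the path runs in one stage.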